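Problem. For the ring contraction `[H]/N=[C:6]1\O[CH:2]=[CH:4][C:5]1=O>>[H]/N=[C:6]1/O[CH:2]1[CH:4]=[C:5]=O`, how high is the barrier, and how long are C6-C2 and C6-C5 at the transition state? As to the convention, the level is B3LYP-D3/TZVP in the gas phase and the energies are given in electronic energy, unless something else is named; a barrier is counted from the reactant as the data set optimised it on its own. The energies are the RGD1 data set's own, at B3LYP-D3/TZVP; the set assigned the saddle point to this reaction with a trained classifier and reports no path followed from it at a DFT level; bond orders and charges are ours, at B3LYP-D3(BJ)/def2-SVP on the data set's geometries.

Solution. The structures come first. The reactant `[H]/N=[C:6]1\O[CH:2]=[CH:4][C:5]1=O` is a ring of five atoms: the ring oxygen, C2, C4, C5 and C6. C6 carries the exocyclic imine, C5 the exocyclic carbonyl oxygen, and the ring double bond is drawn between C2 and C4. The product `[H]/N=[C:6]1/O[CH:2]1[CH:4]=[C:5]=O` holds a ring of three atoms made of C6, the ring oxygen and C2, and C2 carries a side chain in which C4, C5 and the oxygen are joined by two cumulated double bonds. Setting the two drawings side by side gives the list of changes. C6-C2 forms. C6-C5 breaks. C5-C4 rises to a double bond. C2-C4 drops to a single bond. The four reacting atoms C6, C2, C4 and C5 make up a ring of four atoms at the saddle point, and C6 exchanges one carbon neighbour for another within that ring.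

The height of the barrier is the next question. The forecaster reasoned that the reactant enjoys a conjugated push-pull arrangement that the product would give up. It thought that a small ring with an exocyclic double bond and a ketene should both be costly, so the product side should lie high in energy. From this the forecaster inferred that the saddle point should lie high as well and should look like the product. For the energy between the two sides the calculation gives a reaction energy of 34.2 kcal/mol in electronic energy at B3LYP-D3/TZVP in the gas phase (between the molecules of the two sides, each as the data set optimised it on its own). For the climb itself the calculation gives a barrier of 84.4 kcal/mol in electronic energy at B3LYP-D3/TZVP in the gas phase (above the reactant as the data set optimised it on its own). On the height: the blind forecast of 55.0 kcal/mol for the barrier in electronic energy at B3LYP-D3/TZVP in the gas phase (above the reactant as the data set optimised it on its own) came out 29.4 kcal/mol too low. The way back from the small ring has, by the same calculation, a reverse barrier of 50.1 kcal/mol in electronic energy at B3LYP-D3/TZVP in the gas phase (above the product as the data set optimised it on its own).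

Now the geometry of the saddle point. The forecaster expected the breaking bond to be stretched well past a normal single bond. It reasoned that the forming contact should still be long, because the two carbons would have to pinch together from opposite sides of the ring. The forecaster guessed that the two distances should be close to each other, with the breaking one the longer of the two. The calculation places the saddle point at 1.78 Å for C6-C2 and 2.09 Å for C6-C5 at the transition state. On the forming bond: the forecast of 1.95 Å for C6-C2 came out 0.17 Å too long. On the breaking bond: the forecast of 2.05 Å for C6-C5 came out 0.04 Å too short, which counts as a hit.

How far has each bond changed at that geometry? For what follows, charges are IAO charges and bond orders are Wiberg bond orders in the IAO basis, at B3LYP-D3(BJ)/def2-SVP on the data set's geometries. The calculation gives a bond order of 0.50 for C6-C2 at the transition state and a bond order of 0.31 for C6-C5. As shares of the whole change: C6-C2 stands at 52% of its change in bond order, and C6-C5 stands at 66% of its change in bond order. The two bonds of the carbon chain show a bond order of 1.40 for C5-C4 and a bond order of 1.30 for C2-C4. On the position of the saddle point between the two sides: this is a central transition state.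

The answer: a barrier of 84.4 kcal/mol in electronic energy at B3LYP-D3/TZVP in the gas phase (above the reactant as the data set optimised it on its own); C6-C2 at 1.78 Å and C6-C5 at 2.09 Å at the transition state.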